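`COC[C@@H]1C[C@H:1]2[CH:6]=[N:5][C@@H:8]1[N:9]=[N:7]2`

I start with what is drawn. C8 carries N9 and N5, and its ring neighbour bears the methoxymethyl group. C1 carries N7, C6 and a methylene neighbour. C6 and N5 share a double bond. N7 and N9 are doubly bonded and bridge C1 and C8.

Here is the step: `COC[C@@H]1C[C@H:1]2[CH:6]=[N:5][C@@H:8]1[N:9]=[N:7]2>>COC[C@@H]1C[CH:1]=[CH:6][N:5]=[CH:8]1.[N:7]#[N:9]`.

As drawn, from left to right, this step is a retro-Diels-Alder loss of dinitrogen from the bicyclic adduct of an azine and an alkene.

I commit to the bond changes. C1-N7 and N9-C8 must break. C1-C6 rises to a double bond, C8-N5 rises to a double bond, N7-N9 rises to a triple bond, and N5-C6 drops to a single bond. N7 and N9 leave as dinitrogen.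

What should the energies be? The forecaster reasoned that dinitrogen would be the best possible leaving group. It reasoned that the forming ring would become conjugated. It judged that both features should ease the loss of dinitrogen. The forecaster reasoned that forming dinitrogen would be a thermodynamic sink. It expected the conjugated new double bonds to add to that, and it expected a strongly downhill step.

Now I need numbers. Before any of them I fix the count: barriers are counted from the reactant at its lowest located minimum; unless something else is named they are given in electronic energy, in the gas phase, at ωB97M-V/def2-TZVP//B3LYP-D3(BJ)/def2-SVP.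

How high is the saddle point? The calculation assigns it a barrier in electronic energy above the reactant at its lowest located minimum at ωB97M-V/def2-TZVP//B3LYP-D3(BJ)/def2-SVP in the gas phase that comes to 12.8 kcal/mol. The blind forecast of 32.0 kcal/mol for the barrier in electronic energy above the reactant at its lowest located minimum at ωB97M-V/def2-TZVP//B3LYP-D3(BJ)/def2-SVP in the gas phase came out 19.2 kcal/mol too high.

Where else can I start? The path itself ends at a minimum on the reactant side. That is a second starting point. That start carries a barrier in electronic energy above the minimum at the reactant end of the path at ωB97M-V/def2-TZVP//B3LYP-D3(BJ)/def2-SVP in the gas phase that comes to 11.5 kcal/mol.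

Next I hold the structures and change the level. Keeping the structures of the saddle point and of the minima on both sides as B3LYP-D3(BJ)/def2-SVP gave them, the barrier in electronic energy above the reactant at its lowest located minimum in the gas phase is 9.1 kcal/mol at B3LYP-D3(BJ)/def2-SVP, 8.9 kcal/mol at B3LYP-D3(BJ)/6-31G(d), 7.9 kcal/mol at B3LYP-D3(BJ)/def2-TZVP, 12.1 kcal/mol at PBE0-D3(BJ)/def2-TZVP and 12.8 kcal/mol at ωB97M-V/def2-TZVP.

I go through the shifts one at a time. I keep the functional and swap the basis. Set against B3LYP-D3(BJ)/def2-SVP, B3LYP-D3(BJ)/6-31G(d)//B3LYP-D3(BJ)/def2-SVP moves the barrier, counted from the reactant at its lowest located minimum, by 0.2 kcal/mol, which counts as about the same, both in electronic energy in the gas phase. I swap the basis again. Set against B3LYP-D3(BJ)/def2-SVP, B3LYP-D3(BJ)/def2-TZVP//B3LYP-D3(BJ)/def2-SVP lowers the barrier, counted from the reactant at its lowest located minimum, by 1.2 kcal/mol, both in electronic energy in the gas phase. Now the functional changes as well. Set against B3LYP-D3(BJ)/def2-SVP, PBE0-D3(BJ)/def2-TZVP//B3LYP-D3(BJ)/def2-SVP raises the barrier, counted from the reactant at its lowest located minimum, by 3.0 kcal/mol, both in electronic energy in the gas phase.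

Where does the step lead? The path's two ends are separated by a reaction energy in electronic energy between the minima at the two ends of the path at ωB97M-V/def2-TZVP//B3LYP-D3(BJ)/def2-SVP in the gas phase that comes to -34.8 kcal/mol. The same two ends also carry a reaction energy in electronic energy between the minima at the two ends of the path at B3LYP-D3(BJ)/def2-SVP in the gas phase that comes to -32.6 kcal/mol. Last comes a reaction energy in electronic energy between the separate, relaxed molecules of the two sides at ωB97M-V/def2-TZVP//B3LYP-D3(BJ)/def2-SVP in the gas phase that comes to -33.1 kcal/mol. The blind forecast of -45.0 kcal/mol for the reaction energy in electronic energy between the separate, relaxed molecules of the two sides at ωB97M-V/def2-TZVP//B3LYP-D3(BJ)/def2-SVP in the gas phase came out 11.9 kcal/mol too low.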